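We put the step on the board, `CC[C:8]#[N+:1][N-:3]C.C[C:2]#[C:6]CO>>CC[c:8]1[n:1][n:3](C)[c:2](C)[c:6]1CO`, and begin with the groups. In the first molecule an ethyl group sits on C8 and a methyl group on N3, with N1 between C8 and N3. N1 carries the formal positive charge and N3 the formal negative charge. In the second molecule a methyl group sits on C2 and a hydroxymethyl group on C6, and C2 and C6 share a triple bond.

Now we trace the atoms into the product. Two bonds form, C8-C6 and N3-C2, so the carbon with the ethyl group meets the carbon with the hydroxymethyl group, and the nitrogen with its methyl group meets the carbon with its methyl group. The product has a five-membered ring of C8, N1, N3, C2 and C6. The step drawn here, read from left to right, is a 1,3-dipolar cycloaddition of a nitrile imine to an alkyne.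

The saddle point of this step is optimised at B3LYP-D3(BJ)/def2-SVP in the gas phase, and there the reacting atoms form a ring of five atoms. The minima on both sides come from that same level, and every other level we use is a single point on those structures. How high is the barrier on these structures, and what does each change of level do to it? We take the shifts first and the heights behind them. What follows is electronic energy at B3LYP-D3(BJ)/def2-SVP in the gas phase, with each barrier counted from the separated molecules, wherever nothing else is named.

We begin close to the geometry's own level. With B3LYP-D3(BJ)/def2-SVP as the reference, B3LYP/def2-SVP//B3LYP-D3(BJ)/def2-SVP gives a barrier, counted from the separated molecules, that is 7.7 kcal/mol higher, in electronic energy in the gas phase. The basis set is the next thing we exchange. With B3LYP-D3(BJ)/def2-SVP as the reference, B3LYP-D3(BJ)/6-31G(d)//B3LYP-D3(BJ)/def2-SVP gives a barrier, counted from the separated molecules, that is 1.3 kcal/mol lower, in electronic energy in the gas phase. Then come two other functionals, one at a time. With B3LYP-D3(BJ)/def2-SVP as the reference, PBE0-D3(BJ)/def2-SVP//B3LYP-D3(BJ)/def2-SVP moves the barrier, counted from the separated molecules, by no more than 0.1 kcal/mol, in electronic energy in the gas phase: the two values count as about the same. Now the second of them. With B3LYP-D3(BJ)/def2-SVP as the reference, ωB97X-D/def2-SVP//B3LYP-D3(BJ)/def2-SVP gives a barrier, counted from the separated molecules, that is 2.6 kcal/mol higher, in electronic energy in the gas phase.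

Now the barriers themselves, in the same order of levels. One set of structures, the saddle point and the minima on both sides as optimised at B3LYP-D3(BJ)/def2-SVP, gives a barrier in electronic energy above the separated molecules in the gas phase of 4.3 kcal/mol at B3LYP-D3(BJ)/def2-SVP, 12.0 kcal/mol at B3LYP/def2-SVP, 3.0 kcal/mol at B3LYP-D3(BJ)/6-31G(d), 4.2 kcal/mol at PBE0-D3(BJ)/def2-SVP and 6.9 kcal/mol at ωB97X-D/def2-SVP.

And the whole step, from the two separate molecules to the drawn product? The calculation arrives at a -111.3 kcal/mol reaction energy at B3LYP-D3(BJ)/def2-SVP in the gas phase, in electronic energy, between the separate, relaxed molecules of the two sides. Beside it stand a -102.6 kcal/mol reaction energy at B3LYP/def2-SVP//B3LYP-D3(BJ)/def2-SVP in the gas phase, in electronic energy, between the separate, relaxed molecules of the two sides and a -111.2 kcal/mol reaction energy at B3LYP-D3(BJ)/6-31G(d)//B3LYP-D3(BJ)/def2-SVP in the gas phase, in electronic energy, between the separate, relaxed molecules of the two sides. The remaining two levels give a -121.9 kcal/mol reaction energy at PBE0-D3(BJ)/def2-SVP//B3LYP-D3(BJ)/def2-SVP in the gas phase, in electronic energy, between the separate, relaxed molecules of the two sides and a -120.7 kcal/mol reaction energy at ωB97X-D/def2-SVP//B3LYP-D3(BJ)/def2-SVP in the gas phase, in electronic energy, between the separate, relaxed molecules of the two sides. Outside that comparison, ωB97M-V/def2-TZVP, which benchmarks usually find more accurate, gives this step a reaction energy of -112.6 kcal/mol on the same geometries. ωB97M-V/def2-TZVP also gives this step a barrier of 7.6 kcal/mol, though there it is not clearly the better level.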